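Start with what you can read off the drawing: `CC[N+:4](=[CH2:5])[O-:8].COC[C:7](C)=[S:6]>>CC[N:4]1[CH2:5][S:6][C@@:7](C)(COC)[O:8]1`. Partner A is `[CH2:5]=[N+:4]([O-:8])CC`, which bears N4, C5 and O8, and partner B is `COC[C:7](C)=[S:6]`, which bears S6 and C7. Look at the groups around the reacting atoms. N4 carries the formal positive charge and an ethyl group, and it is double-bonded to the methylene end C5 and single-bonded to O8, which carries the formal negative charge. On the other side, C7 is double-bonded to S6 and bears a methyl group and a methoxymethyl group.

As drawn, from left to right, this step is a 1,3-dipolar cycloaddition of a nitrone to a thiocarbonyl group.

What has to change? Two bonds form, C5-S6 and O8-C7. C5-N4 drops to a single bond, and so does S6-C7. Five atoms, N4, C5, S6, C7 and O8, make up the ring of the product. That leaves you with some open questions. How long are the new bonds at the transition state? Which partner gives up electrons, and what does it cost to bend each one into shape?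

Take the lengths. The optimised structure has 2.58 Å for C5-S6 and 2.07 Å for O8-C7 at the transition state. Set beside those, you have C5-S6 at 1.87 Å at the product end of the path and O8-C7 at 1.46 Å. The charges are IAO charges and the bond orders are of Wiberg's kind, in the IAO basis, at B3LYP-D3(BJ)/def2-SVP. How far has each new bond come? C5-S6 stands at 26% of its change in bond order at the transition state, and O8-C7 stands at 32% of its change in bond order. On average the two forming bonds stand at 29% of their change in bond order, and the calculation reports a synchronicity of 0.89 at the transition state. And the two drawn double bonds? Here you find a C5-N4 bond order of 1.49 at the transition state and an S6-C7 bond order of 1.49. Where on the path are you, then? This is an early transition state.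

Who gives electrons? Partner A has given up 0.13 e of charge at the transition state, and partner B has taken up 0.13 e of charge at the transition state.

Now for the energies. Energies are given in electronic energy at ωB97M-V/def2-TZVP//B3LYP-D3(BJ)/def2-SVP in the gas phase and a barrier is counted from the complex of the two partners, unless something else is named. What does the bending cost? The electronic distortion energy of partner A at B3LYP-D3(BJ)/def2-SVP in the gas phase, 8.1 kcal/mol, is larger than that of partner B, 6.6 kcal/mol. Between the bent partners you get an electronic interaction energy of -22.6 kcal/mol between the two distorted partners at the transition state at B3LYP-D3(BJ)/def2-SVP in the gas phase.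

How high is the barrier? The calculation gives a barrier of 3.2 kcal/mol at ωB97M-V/def2-TZVP//B3LYP-D3(BJ)/def2-SVP in the gas phase, in electronic energy, above the complex of the two partners. And where does the step end? The computed path ends with a -24.6 kcal/mol reaction energy at ωB97M-V/def2-TZVP//B3LYP-D3(BJ)/def2-SVP in the gas phase, in electronic energy, between the minima at the two ends of the path.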